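The forecaster had before it the drawn structures, the list of bonds that change, and the name of the method and medium. It had no energy, no distance and no bond order from the calculation. The reactant is `C/C=C(C)/C=C/N`, written with labels as `C/[CH:7]=[C:1](C)/[CH:3]=[CH:2]/N`, and the product is `C[CH:7]1[CH:2](N)[CH:3]=[C:1]1C`. The carbon chain that matters runs from C7 through C1 and C3 to C2. C7 carries a methyl group, C1 carries another, and C2 carries the amino group. In the step, C2-C7 forms, and the four labelled carbons become a four-membered ring. C1-C7 drops to a single bond, C1-C3 rises to a double bond, and C3-C2 drops to a single bond. Nothing outside these four atoms is redrawn.

From this the forecaster reasoned toward three quantities. It reasoned that the whole cost of the step would lie in twisting the two chain ends until their lobes could overlap and in building the small ring. The forecaster judged that a closure of this kind should be thermally demanding, and it thought that neither substituent could change that character. The amino group on C2 was expected to ease the bond formation somewhat, so the forecaster guessed a barrier slightly under what it would have given the unsubstituted chain. The forecaster assumed that the product would lie above the reactant in energy. It concluded that the transition state should therefore be late. The same argument led it to expect a C2-C7 separation already contracted from that of the open chain, with the ring close to shut.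

The calculation can now be set against the structures, beginning with geometry. The reacting atoms form a ring of four atoms at the saddle point, and the path runs in one stage. The stationary point has a single imaginary frequency of 422i cm-1. The calculation places C2-C7 at 2.15 Å at the transition state, to be read against C2-C7 at 1.59 Å at the product end of the path.

How far the electrons have moved at that point is a separate question, and a convention is needed for it: by bond order is meant the Wiberg bond order in the IAO basis, by charge the IAO charge. The calculation gives a C2-C7 bond order of 0.52 at the transition state, and C2-C7 stands at 52% of its change in bond order. Along the chain it gives a C1-C7 bond order of 1.27, a C1-C3 bond order of 1.59 and a C3-C2 bond order of 1.24. The charges on the two ends that join can be followed as well. At the start the calculation finds C7 with a charge of -0.17 e at the reactant end of the path and C2 with a charge of -0.02 e. At the saddle point it finds C7 with a charge of -0.19 e at the transition state and C2 with a charge of 0.00 e.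

The energies need their own convention: unless something else is named, an energy here is an electronic energy at B3LYP-D3(BJ)/def2-SVP in the gas phase, and a barrier is counted from the minimum at the reactant end of the path. For the climb the calculation gives a barrier of 34.6 kcal/mol in electronic energy above the minimum at the reactant end of the path at B3LYP-D3(BJ)/def2-SVP in the gas phase. For the step as a whole it gives a reaction energy of 12.7 kcal/mol in electronic energy between the minima at the two ends of the path at B3LYP-D3(BJ)/def2-SVP in the gas phase.

The three guesses can then be taken in turn. On the height of the climb, the blind forecast of 40.0 kcal/mol for the barrier in electronic energy above the minimum at the reactant end of the path at B3LYP-D3(BJ)/def2-SVP in the gas phase came out 5.4 kcal/mol too high. On where the saddle point lies along the path, the blind forecast that the transition state would be late does not hold: this is a central transition state. On the length of the new bond, the blind forecast of 2.15 Å for C2-C7 at the transition state came out exactly right, which counts as a hit.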